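The question is which bonds change in the step `c1c2c(oc(c2)[C@H](NC(=O)C2(Cc3c(cccc3)C2)[CH2:7])C)ccc1.C([CH:4]=[CH2:2])#N>>o1c2ccccc2cc1[C@H](NC(=O)C1([CH2:7][CH2:2][CH:4]C#N)Cc2c(C1)cccc2)C`, and how high is its barrier?

One bond has to form, C7-C2, and no bond has to break; C2-C4 becomes a single bond. In the substrate, C7 is a methylene carbon with an unpaired electron. It is attached to a ring carbon that carries the amide carbonyl group and belongs to a five-membered ring fused to a benzene ring. In the acrylonitrile, C2 is the unsubstituted methylene end of the alkene, and C4 carries the cyano group. In the product, the unpaired electron stands on C4, beside that cyano group.

The change drawn is an addition of a carbon radical to an alkene with an acceptor group.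

Two questions are open at the transition state. How far apart are C7 and C2, and how long is C2-C4? The calculation yields a C7-C2 length of 2.33 Å at the saddle point, and beside it a C2-C4 distance of 1.35 Å at the saddle. For comparison, the alkene bond appears with C2-C4 at 1.33 Å at the path's reactant end and with a C2-C4 length of 1.49 Å at the path's end. The new bond shows a C7-C2 distance of 1.53 Å at the path's product end.

What does the step cost? For the energies, the measure is gas-phase electronic energy, from the complex of the two partners. Both energies and geometries were computed with OrbMol v2, a neural network potential. The step has a 7.3 kcal/mol barrier. How much energy separates the two sides? The balance of the step is a reaction energy of -29.0 kcal/mol from one end of the path to the other. Just one starting arrangement and conformer of the partners was followed. The potential imitates ωB97M-V/def2-TZVPD.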